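The drawing `Cc1co[c:4]([N:8]=[N+:6]=[N-:9])[n:1]1>>Cc1co[c:4]2[n:8][n:6][n:9][n:1]12` shows an azide group on C4 of the ring, bound through N8, with N6 in the middle and N9 at the end. C4 has the ring oxygen and the ring nitrogen N1 as neighbours, and the methyl group sits on the ring carbon next to N1.

Which bond is new? N1-N9 forms. The product holds two fused five-membered rings. As drawn, from left to right, this step is an azide-tetrazole ring closure.

What would the structures lead one to expect of the climb? The forecaster reasoned that the azide would have to bend from linearity at a cost in energy. It expected the adjacent ring to hold the geometry in place already. It thought the lone pair on N1 would help as a donor. The ring oxygen was thought to withdraw some density.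

And what would one expect of the end point? The forecaster reasoned that the fused product would gain from its delocalized ring system. It thought the old ring would have to give up part of its own delocalization. Repulsive lone pairs on adjacent nitrogens should also cost energy. The forecaster assumed that the polar product would get no help from solvent. It expected the closure to end uphill.

How high is the climb, then? The level is ωB97M-V/def2-TZVP//B3LYP-D3(BJ)/def2-SVP in the gas phase and the energies are given in electronic energy, unless something else is named; a barrier is counted from the reactant at its lowest located minimum. The calculation arrives at a barrier in electronic energy above the reactant at its lowest located minimum at ωB97M-V/def2-TZVP//B3LYP-D3(BJ)/def2-SVP in the gas phase that comes to 26.9 kcal/mol. On that height, the blind forecast of 26.0 kcal/mol for the barrier in electronic energy above the reactant at its lowest located minimum at ωB97M-V/def2-TZVP//B3LYP-D3(BJ)/def2-SVP in the gas phase was 0.9 kcal/mol too low, which counts as a hit.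

What does the kind of energy do to this figure? With zero-point energy included, the climb appears as a barrier in electronic energy with zero-point energy above the reactant at its lowest located minimum at ωB97M-V/def2-TZVP//B3LYP-D3(BJ)/def2-SVP in the gas phase that comes to 26.5 kcal/mol.

The enthalpy of activation is the difference in enthalpy between the saddle point and the reactant, with vibrational and thermal terms counted on top of the electronic energy. Here the step shows a barrier in enthalpy above the reactant at its lowest located minimum at ωB97M-V/def2-TZVP//B3LYP-D3(BJ)/def2-SVP in the gas phase that comes to 25.8 kcal/mol.

Free energy comes next, as a barrier in free energy (harmonic, 1 M) above the reactant at its lowest located minimum at ωB97M-V/def2-TZVP//B3LYP-D3(BJ)/def2-SVP in the gas phase that comes to 27.5 kcal/mol. Treating the low modes separately yields a barrier in free energy (low modes after Grimme, 1 M) above the reactant at its lowest located minimum at ωB97M-V/def2-TZVP//B3LYP-D3(BJ)/def2-SVP in the gas phase that comes to 27.3 kcal/mol.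

What do other levels make of the same geometries? The barrier in electronic energy above the reactant at its lowest located minimum in the gas phase, always with the saddle point and the minima on both sides as optimised at B3LYP-D3(BJ)/def2-SVP, comes to 28.8 kcal/mol at B3LYP-D3(BJ)/def2-SVP, 26.2 kcal/mol at B3LYP/6-31G(d), 28.5 kcal/mol at B3LYP-D3(BJ)/def2-TZVP, 31.0 kcal/mol at M06-2X/def2-TZVP and 26.9 kcal/mol at ωB97M-V/def2-TZVP.

What does a surrounding continuum do? Here, going from the gas phase to the SMD (solvation model based on density) continuum model of toluene at B3LYP-D3(BJ)/def2-SVP, in electronic energy, lowers the barrier, counted from the reactant at its lowest located minimum, by 1.3 kcal/mol. Alongside that, going from the gas phase to the SMD (solvation model based on density) continuum model of acetonitrile at B3LYP-D3(BJ)/def2-SVP, in electronic energy, lowers the barrier, counted from the reactant at its lowest located minimum, by 2.0 kcal/mol.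

Where does the step lead? The path ends with a 7.7 kcal/mol reaction energy in electronic energy between the minima at the two ends of the path at ωB97M-V/def2-TZVP//B3LYP-D3(BJ)/def2-SVP in the gas phase. Concerning the end point, the blind forecast of 5.0 kcal/mol for the reaction energy in electronic energy between the separate, relaxed molecules of the two sides at ωB97M-V/def2-TZVP//B3LYP-D3(BJ)/def2-SVP in the gas phase was 2.7 kcal/mol too low.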